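Question: in the step from a nitrone and an alkyne, which bonds change between which atoms, and what barrier does the step have in two kinds of calculation?

In the nitrone `C/[N+:6]([O-:9])=[CH:1]/c1cccs1`, C1 carries one hydrogen and a thiophene ring, bound through the ring carbon beside sulfur, and C1 is doubly bonded to N6. N6 carries a methyl group and O9, with a formal positive charge on N6 and a formal negative charge on O9. In the alkyne `FC(F)(F)[C:7]#[CH:8]`, C7 carries a trifluoromethyl group, C8 is the terminal carbon with one hydrogen, and the two share a triple bond. The reaction as drawn is `C/[N+:6]([O-:9])=[CH:1]/c1cccs1.FC(F)(F)[C:7]#[CH:8]>>C[N:6]1[O:9][C:7](C(F)(F)F)=[CH:8][C@H:1]1c1cccs1`. As drawn, from left to right, this step is a 1,3-dipolar cycloaddition of a nitrone to an alkyne.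

Two bonds form: C1-C8 joins the nitrone carbon to the terminal carbon of the alkyne, and O9-C7 joins the nitrone oxygen to the alkyne carbon that carries the trifluoromethyl group. The bond C1-N6 drops to a single bond. C8-C7, triple in the alkyne, is a double bond in the product `C[N:6]1[O:9][C:7](C(F)(F)F)=[CH:8][C@H:1]1c1cccs1`. New in the product is a ring of five atoms, N6, O9, C7, C8 and C1, which carries no formal charge. C1 now bears its hydrogen, the thiophene ring, N6 and C8, and it is drawn as a stereocentre.

Barriers from the complex of the two partners, in electronic energy, in the gas phase, on geometries optimised at B3LYP-D3(BJ)/def2-SVP. This step's barrier reads 15.9 kcal/mol at B3LYP-D3(BJ)/def2-SVP and 18.1 kcal/mol at B3LYP-D3(BJ)/def2-TZVP, a move by +2.2 kcal/mol. The moves of 55 steps computed alike in its class have the median +1.9 kcal/mol; eight of ten are found in the span from +1.3 kcal/mol to +2.7 kcal/mol: this step lies inside that span. Take what B3LYP-D3(BJ)/def2-SVP gives for the barrier of a next step computed alike, add the class's median, and the result estimates the B3LYP-D3(BJ)/def2-TZVP barrier within an allowance of 0.8 kcal/mol: among the steps counted the allowance covered eight of ten or more. With no median added, this step's two barriers, 15.9 kcal/mol and 18.1 kcal/mol, are 2.2 kcal/mol apart; with the median added the sum reads 17.8 kcal/mol and misses by 0.3 kcal/mol: within the allowance. This step is not among the 55 steps counted.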